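Take the groups at the reacting atoms straight from the drawing, class: `C[C@@H:8]1[CH:5]=[C:3](OC(F)(F)F)[O:7]1>>C/[CH:8]=[CH:5]/[C:3](OC(F)(F)F)=[O:7]`. The step drawn here, read from left to right, is a four-electron ring opening of a 2H-oxete. What do you see on the left? The reactant holds a four-membered ring of three carbons and one oxygen. Read round it and you have C8 bonded to C5, C5 joined to C3 by the ring's double bond, C3 bonded to O7, and O7 bonded back to C8. What sits on C8? A methyl group and one hydrogen, and the drawing gives this carbon a defined configuration. C5, its neighbour in the ring, carries one hydrogen. What sits on C3? The trifluoromethoxy group, attached through its own oxygen, which stands outside the ring and bears no label. O7 carries no group at all: both of its bonds are ring bonds. Now, which bonds change? Read across the arrow and you find one bond that breaks: O7-C8 breaks, and the ring is open. The other changes are changes of order. O7-C3 rises to a double bond. C5-C8 rises to a double bond. C3-C5 drops to a single bond. What is new on the right? An open chain, with a carbonyl group at C3 whose oxygen is O7, and a carbon-carbon double bond between C5 and C8, drawn trans. The product is a trifluoromethyl ester, C3 bears the trifluoromethoxy group and O7, C5 bears its hydrogen, C8 bears its methyl group and hydrogen, and the stereocentre of the reactant is gone. Counted from the reactant at its lowest located minimum; in this class one molecule passes through the saddle point; all at B3LYP-D3(BJ)/def2-SVP in the gas phase, the geometries and harmonic frequencies too. The energy that vibrations keep at absolute zero, the zero-point energy, differs between starting point and saddle point: that difference is added. 18.3 kcal/mol in electronic energy, 16.3 kcal/mol with zero-point energy: a correction of -2.0 kcal/mol. In the 212 reactions counted for this class the median correction is -1.8 kcal/mol, four in five from -2.0 kcal/mol to -1.3 kcal/mol. Among these reactions a correction of -1.8 kcal/mol brought the electronic barrier to the one with zero-point energy, within a margin of 0.5 kcal/mol, in at least four cases in five. 18.3 kcal/mol less 1.8 kcal/mol leaves 16.5 kcal/mol; computed: 16.3 kcal/mol; the gap, 0.2 kcal/mol, lies inside the margin.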